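`COC(OC)/[CH:8]=[CH:6]/[CH2:3][N+:1](C)(C)[O-:2]`

Both substrates carry the same head: a nitrogen, N1, bearing two methyl groups, the formally negative oxygen O2 and the methylene carbon C3. C3 is bonded to C6, and C6 is double-bonded to C8. They differ in one group only, the one on the far alkene carbon, C8: a dimethoxymethyl group in `COC(OC)/[CH:8]=[CH:6]/[CH2:3][N+:1](C)(C)[O-:2]` and a cyclopropyl group in `C[N+:1](C)([O-:2])[CH2:3]/[CH:6]=[CH:8]/C1CC1`. The dimethoxymethyl member reacts as `COC(OC)/[CH:8]=[CH:6]/[CH2:3][N+:1](C)(C)[O-:2]>>COC(OC)[C@@H:8]([CH:6]=[CH2:3])[O:2][N:1](C)C`, the cyclopropyl member as `C[N+:1](C)([O-:2])[CH2:3]/[CH:6]=[CH:8]/C1CC1>>C[N:1](C)[O:2][C@@H:8](C1CC1)[CH:6]=[CH2:3]`. In both, C8-O2 forms and C3-N1 breaks. C8-C6 drops to a single bond and C6-C3 rises to a double bond. The varied group sits directly on an atom that takes up a new bond.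

The forecaster reasoned that O2 would act as the nucleophilic end and C8 as the electrophilic terminus. The dimethoxymethyl group was expected to pull electron density from C8 and make it more receptive to the approaching oxygen. A cyclopropyl group should donate into the alkene, and the forecaster reasoned that this conjugation would be partly surrendered in the transition state. The forecaster concluded that the dimethoxymethyl member would have the lower barrier, and it also guessed the size of the gap.

What follows is electronic energy at ωB97M-V/def2-TZVP on geometries from B3LYP-D3(BJ)/def2-SVP in the gas phase, with each barrier counted from the reactant at its lowest located minimum, wherever nothing else is named. The blind forecast that the dimethoxymethyl member would have the lower barrier holds: the barrier in electronic energy above the reactant at its lowest located minimum at ωB97M-V/def2-TZVP//B3LYP-D3(BJ)/def2-SVP in the gas phase for the dimethoxymethyl member, 18.8 kcal/mol, is lower than that for the cyclopropyl member, 20.1 kcal/mol. For the size of the effect, the blind forecast of 1.5 kcal/mol for the gap by which the dimethoxymethyl member would lie below the other, both barriers taken in electronic energy above the reactant at its lowest located minimum at ωB97M-V/def2-TZVP//B3LYP-D3(BJ)/def2-SVP in the gas phase, came out 0.2 kcal/mol too large, which counts as a hit. In the calculation, the barrier in electronic energy above the reactant at its lowest located minimum at ωB97M-V/def2-TZVP//B3LYP-D3(BJ)/def2-SVP in the gas phase of the dimethoxymethyl member lies 1.3 kcal/mol below that of the cyclopropyl member.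

What remains is the transition state of each member. Bond orders are Wiberg bond orders in the IAO basis, at B3LYP-D3(BJ)/def2-SVP. The varied group stands on C8, and the bond to ask about is C8-O2, then C3-N1. Across the pair, the two members are about the same in the C8-O2 distance, the C3-N1 distance, the mean share of their change in bond order that the two forming and breaking bonds have made and the synchronicity, all at the transition state. Within each member the two bonds can still be set against each other. At the transition state of the dimethoxymethyl member, C8-O2 is less advanced than C3-N1, and at the transition state of the cyclopropyl member, C3-N1 is further along than C8-O2. Along the path, the transition state is central in both members.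

Each product carries O2 on C8, the nitrogen is bound to O2 and its two methyl groups, and C3 is a terminal methylene. On the energy of the step as a whole, the reaction energy in electronic energy between the reactant and the product, each at its lowest located minimum at ωB97M-V/def2-TZVP//B3LYP-D3(BJ)/def2-SVP in the gas phase for the cyclopropyl member, -12.3 kcal/mol, is higher than that for the dimethoxymethyl member, -14.6 kcal/mol. For comparison, the barrier in electronic energy above the reactant at its lowest located minimum at B3LYP-D3(BJ)/def2-SVP in the gas phase for the cyclopropyl member, 9.9 kcal/mol, and that for the dimethoxymethyl member, 9.5 kcal/mol, are about the same.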